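`CO[C@H]1[C@@H](C#N)[C@:3]2(C)[N:7]=[N:1][C@H:2]1[N:8]=[N:9]2`

The bridgehead carbon C3 carries a methyl group, and its carbon neighbour carries a cyano group; the bridgehead carbon C2 carries a hydrogen, and its carbon neighbour carries a methoxy group. These two substituted neighbours are bonded to each other and form one of three bridges between C3 and C2. The second bridge runs through N7 and N1, which share a double bond, and the third runs through N9 and N8, which also share a double bond. Any two bridges, taken with the bridgeheads, make a six-membered ring. The step as drawn is `CO[C@H]1[C@@H](C#N)[C@:3]2(C)[N:7]=[N:1][C@H:2]1[N:8]=[N:9]2>>CO[C@H]1[C@@H](C#N)[C:3](C)=[N:7][N:1]=[CH:2]1.[N:8]#[N:9]`. As drawn, from left to right, this step is a retro-Diels-Alder loss of dinitrogen from the bicyclic adduct of an azine and an alkene. Two bonds break, C3-N9 and N8-C2, and N9-N8 becomes the triple bond of the departing dinitrogen. In the six-membered ring that remains, C3-N7 rises to a double bond, C2-N1 rises to a double bond, and N1-N7 drops to a single bond.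

The saddle point of this step and the minima on both sides were optimised at B3LYP-D3(BJ)/def2-SVP in the gas phase; each other level is a single point on those structures. What does each change of level do to the barrier? How high is the barrier at each level? Barriers are counted from the reactant at its lowest located minimum; unless something else is named they are given in electronic energy, in the gas phase, at B3LYP-D3(BJ)/def2-SVP. For the move to B3LYP/def2-SVP, at B3LYP-D3(BJ)/def2-SVP, in electronic energy, the D3(BJ) dispersion term moves the barrier, counted from the reactant at its lowest located minimum, by 0.2 kcal/mol, which counts as about the same. Turning to B3LYP-D3(BJ)/6-31G(d), in electronic energy in the gas phase, the change from B3LYP-D3(BJ)/def2-SVP to B3LYP-D3(BJ)/6-31G(d)//B3LYP-D3(BJ)/def2-SVP moves the barrier, counted from the reactant at its lowest located minimum, by 0.0 kcal/mol, which counts as about the same. The remaining level is M06-2X/6-31G(d), and in electronic energy in the gas phase, the change from B3LYP-D3(BJ)/def2-SVP to M06-2X/6-31G(d)//B3LYP-D3(BJ)/def2-SVP raises the barrier, counted from the reactant at its lowest located minimum, by 2.4 kcal/mol. As for the barriers themselves, with the saddle point and the minima on both sides kept as optimised at B3LYP-D3(BJ)/def2-SVP, the barrier in electronic energy above the reactant at its lowest located minimum in the gas phase comes to 8.4 kcal/mol at B3LYP-D3(BJ)/def2-SVP, 8.2 kcal/mol at B3LYP/def2-SVP, 8.4 kcal/mol at B3LYP-D3(BJ)/6-31G(d) and 10.8 kcal/mol at M06-2X/6-31G(d).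

What remains is the energy of the whole step, from the bicyclic reactant to the monocyclic product and dinitrogen. The calculation assigns the step a reaction energy between the separate, relaxed molecules of the two sides, in electronic energy at B3LYP-D3(BJ)/def2-SVP in the gas phase that comes to -33.6 kcal/mol. Alongside it stands a reaction energy between the separate, relaxed molecules of the two sides, in electronic energy at B3LYP/def2-SVP//B3LYP-D3(BJ)/def2-SVP in the gas phase that comes to -39.2 kcal/mol. With the third level comes a reaction energy between the separate, relaxed molecules of the two sides, in electronic energy at B3LYP-D3(BJ)/6-31G(d)//B3LYP-D3(BJ)/def2-SVP in the gas phase that comes to -31.5 kcal/mol. Finally, the step has a reaction energy between the separate, relaxed molecules of the two sides, in electronic energy at M06-2X/6-31G(d)//B3LYP-D3(BJ)/def2-SVP in the gas phase that comes to -32.8 kcal/mol.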